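In `C1[C@@H](N2[C@@H](CCC2)C)CN(C1)c1c[c:9]c(c(C)c1)N(C[CH:3]=[CH2:8])C(N1CCN(CC1)C)=O>>N1(c2c[c:9]3[CH2:8][CH:3]CN(C(N4CCN(CC4)C)=O)c3c(C)c2)C[C@H](N2[C@H](C)CCC2)CC1`, C9 is a ring carbon without hydrogen, and it stands next to the ring carbon that bears the chain nitrogen. That nitrogen carries two groups: a carbonyl group joined to a methylpiperazine ring, and an allyl group. In the allyl group a methylene links the nitrogen to C3, which bears one hydrogen and is double-bonded to C8, the terminal methylene. The other ring neighbour of C9 bears hydrogen, and the carbon beyond it bears the nitrogen of a substituted pyrrolidine ring. The reaction is a six-membered ring closure by an aryl radical on an allyl group. C8-C9 forms, and C8-C3 turns into a single bond; no bond is drawn as breaking. In the product, C3 bears the unpaired electron. How far apart are C8 and C9 in the transition state, and how long is C8-C3 there, compared with its length in the reactant? The double bond of the allyl group appears in the calculation with a C8-C3 distance of 1.32 Å at the reactant end of the path. The forming bond shows C8-C9 measuring 2.33 Å in the transition structure, alongside C8-C3 measuring 1.35 Å in the transition structure. The two bonds of the new arrangement appear as C8-C9 measuring 1.51 Å at the path's product end and C8-C3 measuring 1.49 Å at the end of the path. How high is the barrier, and where does the step come out in energy? For the energies, gas-phase free energy (298 K and 1 atm, low modes after Grimme) is meant, counted from the path's first minimum. Behind the structures and energies stands a neural network potential, OrbMol v2. The computation shows a barrier of 5.8 kcal/mol for this ring closure. The step comes with a reaction energy of -36.8 kcal/mol from the first minimum to the last. The path began from a single initial conformer. The potential was built to copy ωB97M-V in def2-TZVPD.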